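`C[N:2]1C[C:7](O)=[CH:4]N[C:8]1=O`

Four atoms, N2, C8, C4 and C7, form the ring of reacting atoms at the saddle point of `C[N:2]1C[C:7](O)=[CH:4]N[C:8]1=O>>C[N:2]1C[C:7]1(O)[CH:4]1N[C:8]1=O`. In the reactant `C[N:2]1C[C:7](O)=[CH:4]N[C:8]1=O` these atoms belong to a six-membered ring. N2 carries a methyl group and is joined to the carbonyl carbon C8. C7 carries the hydroxyl group and is doubly bonded to C4, and C4 is joined to the ring nitrogen that bears a hydrogen. A methylene group links N2 to C7.

The product `C[N:2]1C[C:7]1(O)[CH:4]1N[C:8]1=O` holds two three-membered rings joined through C7-C4. The bond N2-C8 breaks. The bond N2-C7 forms and closes a ring of N2, the methylene carbon and C7. The bond C8-C4 forms and closes a ring of C4, the nitrogen that bears hydrogen, and C8. The bond C7-C4 drops to a single bond. The carbonyl oxygen stays on C8 and the hydroxyl group stays on C7.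

The saddle point and the minima on both sides were optimised at B3LYP-D3(BJ)/def2-SVP in the gas phase, and every other level is applied to those structures as they stand. Two questions are open. How high is the barrier of this exchange of bonds? By how much does that number move when the level changes?

A convention comes before the energies: unless something else is named, an energy here is an electronic energy at B3LYP-D3(BJ)/def2-SVP in the gas phase, and a barrier is counted from the minimum at the reactant end of the path.

The shifts come ahead of the barriers themselves. The opening comparison concerns the dispersion term alone: at B3LYP-D3(BJ)/def2-SVP, in electronic energy, the D3(BJ) dispersion term moves the barrier, counted from the minimum at the reactant end of the path, by 0.0 kcal/mol, which counts as about the same. Next comes a change of level on the same structures: set against B3LYP-D3(BJ)/def2-SVP, M06-2X/def2-TZVP//B3LYP-D3(BJ)/def2-SVP lowers the barrier, counted from the minimum at the reactant end of the path, by 3.1 kcal/mol, both in electronic energy in the gas phase. For the remaining level the calculation gives a further shift: set against B3LYP-D3(BJ)/def2-SVP, ωB97M-V/def2-TZVP//B3LYP-D3(BJ)/def2-SVP lowers the barrier, counted from the minimum at the reactant end of the path, by 4.0 kcal/mol, both in electronic energy in the gas phase.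

The barriers are taken in the same order of levels. At the geometry's own level the calculation gives a 107.7 kcal/mol barrier in electronic energy above the minimum at the reactant end of the path at B3LYP-D3(BJ)/def2-SVP in the gas phase. With the dispersion term left out it gives a 107.7 kcal/mol barrier in electronic energy above the minimum at the reactant end of the path at B3LYP/def2-SVP//B3LYP-D3(BJ)/def2-SVP in the gas phase. The next single point gives a 104.5 kcal/mol barrier in electronic energy above the minimum at the reactant end of the path at M06-2X/def2-TZVP//B3LYP-D3(BJ)/def2-SVP in the gas phase. The remaining single point gives a 103.7 kcal/mol barrier in electronic energy above the minimum at the reactant end of the path at ωB97M-V/def2-TZVP//B3LYP-D3(BJ)/def2-SVP in the gas phase.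

The reaction energies are told in the same order. The calculation gives a reaction energy of 73.3 kcal/mol in electronic energy between the minima at the two ends of the path at B3LYP-D3(BJ)/def2-SVP in the gas phase. With the dispersion term left out it gives a reaction energy of 72.0 kcal/mol in electronic energy between the minima at the two ends of the path at B3LYP/def2-SVP//B3LYP-D3(BJ)/def2-SVP in the gas phase. The next single point gives a reaction energy of 65.8 kcal/mol in electronic energy between the minima at the two ends of the path at M06-2X/def2-TZVP//B3LYP-D3(BJ)/def2-SVP in the gas phase. The remaining single point gives a reaction energy of 67.3 kcal/mol in electronic energy between the minima at the two ends of the path at ωB97M-V/def2-TZVP//B3LYP-D3(BJ)/def2-SVP in the gas phase.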